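`CCOC1=[CH:3][C@@H:8]2[N:4]=[N:10][C@@:7]1(C)[N:5]=[N:2]2`

I start at the two bridgeheads. C7 carries a methyl group and sits next to the ring carbon with the ethoxy group. C8 carries a hydrogen and sits next to C3. C3 is double-bonded to the ethoxy carbon. Three two-atom bridges join C7 and C8: N5 with N2, N10 with N4, and C3 with the ethoxy carbon.

Here is the step: `CCOC1=[CH:3][C@@H:8]2[N:4]=[N:10][C@@:7]1(C)[N:5]=[N:2]2>>CCOc1[c:7](C)[n:10][n:4][cH:8][cH:3]1.[N:2]#[N:5]`. As drawn, from left to right, this step is a retro-Diels-Alder loss of dinitrogen from the bicyclic adduct of an azine and an alkyne.

I read off the bonds. C7-N5 breaks. N2-C8 breaks. N5 and N2 leave as dinitrogen. The ring left behind has six atoms: C7, N10, N4, C8, C3 and the ethoxy carbon. C7-N10 gains double-bond character. C8-N4 gains double-bond character, and C8-C3 gains double-bond character. N2-N5 goes from a double to a triple bond.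

Now I fix the ground. The saddle point and the minima on both sides were optimised at B3LYP-D3(BJ)/def2-SVP, and every other level here is a single point on those geometries. How high is the barrier? What does each other level do to it? What reaction energy comes with each level?

What follows is electronic energy at B3LYP-D3(BJ)/def2-SVP in the gas phase wherever nothing else is named, with each barrier counted from the reactant at its lowest located minimum.

I take the shifts in order. I keep the first functional name and change the basis set. Set against B3LYP-D3(BJ)/def2-SVP, B3LYP-D3(BJ)/6-31G(d)//B3LYP-D3(BJ)/def2-SVP moves the barrier, counted from the reactant at its lowest located minimum, by 0.3 kcal/mol, which counts as about the same, both in electronic energy in the gas phase. Now the other basis set. Set against B3LYP-D3(BJ)/def2-SVP, B3LYP-D3(BJ)/def2-TZVP//B3LYP-D3(BJ)/def2-SVP moves the barrier, counted from the reactant at its lowest located minimum, by 0.3 kcal/mol, which counts as about the same, both in electronic energy in the gas phase. Now I turn to a new name. Set against B3LYP-D3(BJ)/def2-SVP, ωB97M-V/def2-TZVP//B3LYP-D3(BJ)/def2-SVP raises the barrier, counted from the reactant at its lowest located minimum, by 1.2 kcal/mol, both in electronic energy in the gas phase. One more name remains, with two basis sets. Set against B3LYP-D3(BJ)/def2-SVP, ωB97X-D/6-311+G(d,p)//B3LYP-D3(BJ)/def2-SVP raises the barrier, counted from the reactant at its lowest located minimum, by 1.1 kcal/mol, both in electronic energy in the gas phase. I take its second basis set. Set against B3LYP-D3(BJ)/def2-SVP, ωB97X-D/def2-TZVP//B3LYP-D3(BJ)/def2-SVP raises the barrier, counted from the reactant at its lowest located minimum, by 1.2 kcal/mol, both in electronic energy in the gas phase.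

Next come the barriers themselves. I keep the same order and put the geometry's own level in front. On the geometries optimised at B3LYP-D3(BJ)/def2-SVP, the saddle point's and those of the minima on both sides, the barrier in electronic energy above the reactant at its lowest located minimum in the gas phase comes to 2.0 kcal/mol at B3LYP-D3(BJ)/def2-SVP, 1.7 kcal/mol at B3LYP-D3(BJ)/6-31G(d), 1.7 kcal/mol at B3LYP-D3(BJ)/def2-TZVP, 3.2 kcal/mol at ωB97M-V/def2-TZVP, 3.1 kcal/mol at ωB97X-D/6-311+G(d,p) and 3.2 kcal/mol at ωB97X-D/def2-TZVP.

Now the other end of the path. I start with a -62.1 kcal/mol reaction energy in electronic energy between the separate, relaxed molecules of the two sides at B3LYP-D3(BJ)/def2-SVP in the gas phase. Next I write down a -60.3 kcal/mol reaction energy in electronic energy between the separate, relaxed molecules of the two sides at B3LYP-D3(BJ)/6-31G(d)//B3LYP-D3(BJ)/def2-SVP in the gas phase. Then comes a -66.3 kcal/mol reaction energy in electronic energy between the separate, relaxed molecules of the two sides at B3LYP-D3(BJ)/def2-TZVP//B3LYP-D3(BJ)/def2-SVP in the gas phase. With the new name I have a -63.4 kcal/mol reaction energy in electronic energy between the separate, relaxed molecules of the two sides at ωB97M-V/def2-TZVP//B3LYP-D3(BJ)/def2-SVP in the gas phase. The last name brings a -63.4 kcal/mol reaction energy in electronic energy between the separate, relaxed molecules of the two sides at ωB97X-D/6-311+G(d,p)//B3LYP-D3(BJ)/def2-SVP in the gas phase. I end on a -65.2 kcal/mol reaction energy in electronic energy between the separate, relaxed molecules of the two sides at ωB97X-D/def2-TZVP//B3LYP-D3(BJ)/def2-SVP in the gas phase.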